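Which bonds have to be made and which broken in `C[N:5]1[C:2](=[O:8])[C:7](=O)[C:4](Cl)=[C:1]1c1cccc(F)c1>>C/[N:5]=[C:1](\c1cccc(F)c1)[C:4](Cl)=[C:7]=O.[C-:2]#[O+:8]`?

Start with what has to be broken: N5-C2 and C2-C7, two bonds, while every bond on the right-hand side joins atoms already bonded on the left. The step drawn here, read from left to right, is a loss of carbon monoxide from a pyrrole-2,3-dione to an imidoylketene.

On the left stands one molecule, a five-membered ring with one nitrogen atom and two adjacent carbonyl groups. C2 is the carbonyl carbon on N5, with O8 as its oxygen. C7 is the second carbonyl carbon, bonded to C2 and to C4. C4 and C1 carry the ring's carbon-carbon double bond. Chlorine stands on C4, a meta-fluorophenyl group on C1 and a methyl group on N5.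

On the right stand two molecules. One is carbon monoxide, made of C2 and O8 alone, with C2-O8 drawn as a triple bond where the left side has a double bond. The other is an open chain with its two ends at the methyl group on N5 and the oxygen on C7. N5-C1 rises to a double bond, which makes N5 an imine nitrogen. C4-C1 drops to a single bond. C7-C4 rises to a double bond, and C7, with its double bond to oxygen kept, becomes the middle carbon of the ketene.

The level is B3LYP-D3(BJ)/def2-SVP in the gas phase, for geometries and harmonic frequencies too; the class is one in which one molecule becomes two; a reaction energy here is the product side's energy less the reactant side's, taken between the separate, relaxed molecules of the two sides; free energies are for ideal gases at 298.15 K, each species at 1 atm. This step's reaction energy: 46.4 kcal/mol in electronic energy, 29.6 kcal/mol in free energy; the correction is -16.8 kcal/mol. -13.6 kcal/mol is the entropy term by itself: splitting one molecule into two trades vibration for translation and rotation; beside the entropy term stands -3.2 kcal/mol of zero-point energy and thermal enthalpy. Class aside, over 8,144 computed steps in which one molecule becomes two, none larger than 24 non-hydrogen atoms, the corrections have their median at -15.1 kcal/mol; -17.1 kcal/mol to -13.3 kcal/mol holds four in five; for a similar step of a class not counted here: take 15.1 kcal/mol off its electronic reaction energy; margin 2.0 kcal/mol. That margin comes from the steps counted, most of which lose a small molecule, and does not hold for every class: many steps that split a molecule take off about 18 kcal/mol. The 226 steps counted for this class have their median correction at -16.5 kcal/mol, and four in five of the corrections lie between -17.0 kcal/mol and -15.8 kcal/mol; the step told here stands inside that range. The finer rule puts the reaction energy in free energy of a further step of the class at its electronic reaction energy less 16.5 kcal/mol, margin 0.7 kcal/mol, as far as that range reaches from the median; neither margin says how accurate a reaction energy is at this level: each measures the spread of the correction. This step by the coarser rule: 31.3 kcal/mol, against 29.6 kcal/mol from the calculation, a gap of 1.7 kcal/mol, inside that rule's margin of 2.0 kcal/mol. By the class's median, 46.4 kcal/mol less 16.5 kcal/mol, the estimate for this step is 29.9 kcal/mol: a gap of 0.3 kcal/mol to the computed 29.6 kcal/mol, inside the class's margin of 0.7 kcal/mol; of the two the class's rule lands nearer. B3LYP-D3(BJ)/def2-SVP puts this step's electronic reaction energy too high: on the same geometries ωB97M-V/def2-TZVP gives +35.9 kcal/mol.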